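`C1CCC(/[CH:6]=[CH:2]\[CH2:8][O:3][C:9]#[N:1])C1>>C1CCC([C@@H:6]([N:1]=[C:9]=[O:3])[CH:2]=[CH2:8])C1`

`COC/[CH:6]=[CH:2]\[CH2:8][O:3][C:9]#[N:1]>>COC[C@H:6]([CH:2]=[CH2:8])[N:1]=[C:9]=[O:3]`

Read from left to right, both reactions drawn here are of one class: each is a [3,3]-sigmatropic rearrangement of an allylic cyanate or thiocyanate to an isocyanate or isothiocyanate.

Both reactions share one reacting framework. A methylene carbon, C8, bears O3 of a cyanate group, in which O3 is bonded to C9 and C9 is joined to N1 by a triple bond. C8 is also bonded to C2, and C2 is joined to C6 by a carbon-carbon double bond. In each reaction N1-C6 forms and O3-C8 breaks. C2-C6 drops to a single bond, C8-C2 rises to a double bond and C9-O3 rises to a double bond, while N1-C9, a triple bond in the reactant, is a double bond in the product. The atoms N1, C9, O3, C8, C2 and C6 make up the six-atom ring of the transition state. The one group that differs sits on C6, an atom that gains a bond. In the cyclopentyl member this group is a saturated five-membered carbon ring, attached through one ring carbon. In the methoxymethyl member it is a methylene carbon carrying a methoxy group, with the ether oxygen two bonds from C6. Each product is an allylic isocyanate: C6 carries hydrogen, the varied group, N1 of the isocyanate group and a vinyl group made up of C2 and C8.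

For either member a barrier is the height above the reactant at its lowest located minimum; gaps of 1.0 kcal/mol or less are left uncalled; one set of geometries, from B3LYP-D3(BJ)/def2-SVP, serves both levels; the numbers compared are electronic energies in the gas phase.

At B3LYP-D3(BJ)/def2-SVP the calculation gives 15.0 kcal/mol for the cyclopentyl member and 16.6 kcal/mol for the methoxymethyl member; between the two lies a gap of 1.6 kcal/mol, the cyclopentyl member being the lower.

At ωB97M-V/def2-TZVP, the cyclopentyl member has a barrier of 19.0 kcal/mol and the methoxymethyl member one of 19.2 kcal/mol; at 0.2 kcal/mol apart the two are too close to call.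

The cyclopentyl member's barrier moves by +4.0 kcal/mol from B3LYP-D3(BJ)/def2-SVP to ωB97M-V/def2-TZVP, the methoxymethyl member's by +2.6 kcal/mol: the gap (the methoxymethyl member's barrier less the cyclopentyl member's) goes from +1.6 kcal/mol to +0.2 kcal/mol and so moves by 1.4 kcal/mol.

For the 206 pairs counted in this class, which 148 reactions make up, a barrier's move has a median size of 5.0 kcal/mol, a gap's move one of 0.7 kcal/mol, and eight of ten gaps move by no more than 1.5 kcal/mol; counted over the 141 pairs whose gap is called at B3LYP-D3(BJ)/def2-SVP: the same order at ωB97M-V/def2-TZVP in 126, the other order in none, too close to call in 15; this pair is one of those counted.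

Should a further pair of this class come up, the gap at B3LYP-D3(BJ)/def2-SVP stands for the gap at ωB97M-V/def2-TZVP, give or take 1.5 kcal/mol in eight cases of ten; a barrier by itself moves by 5.0 kcal/mol in the median, at least twice as far as a gap (0.7 kcal/mol); these numbers leave aside how near either level comes to the truth.

This pair's gap moves by 1.4 kcal/mol, within the allowance of 1.5 kcal/mol; the cyclopentyl member has the lower barrier at B3LYP-D3(BJ)/def2-SVP; at ωB97M-V/def2-TZVP the two are too close to call.

How often such an estimate holds was counted on some computed cases of the class; for further cases it may hold less often.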